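Student: What does it take to get from the left side to the right side of `C=C[C:8]#[N+:1][O-:3].C1COC([C:5]#[N:2])O1>>C=C[c:8]1[n:1][o:3][c:5](C2OCCO2)[n:2]1`?

Tutor: Start with what sits on the reacting atoms. C8 carries a vinyl group and is triply bonded to N1, which bears O3. C5 carries a five-membered ring holding two oxygen atoms and is triply bonded to N2. As drawn, from left to right, this step is a 1,3-dipolar cycloaddition of a nitrile oxide to a nitrile. Partner A is `C=C[C:8]#[N+:1][O-:3]`, which bears N1, O3 and C8, and partner B is `[N:2]#[C:5]C1OCCO1`, which bears N2 and C5.

Two bonds form, C8-N2 and O3-C5, so a ring closes through C8, N1, O3, C5 and N2. How long are these two contacts at the saddle point? The optimised structure has C8-N2 at 2.07 Å and O3-C5 at 2.17 Å at the transition state. To follow their progress we need a measure: by bond order is meant the Wiberg bond order in the IAO basis, by charge the IAO charge, at B3LYP-D3(BJ)/def2-SVP. How far has each contact come? C8-N2 has made 25% of its change in bond order at the transition state, and O3-C5 has made 20% of its change in bond order. Where does that place the saddle point on the path? The saddle point is early, and along the path the bonds change in one stage.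

Which partner gives electrons on the way there? The saddle point carries a net charge of 0.02 e on partner A at the transition state and a net charge of -0.02 e on partner B at the transition state.

Now for the height of the climb. The level is ωB97M-V/def2-TZVP//B3LYP-D3(BJ)/def2-SVP in the gas phase and the energies are given in electronic energy, unless something else is named; a barrier is counted from the separated molecules. The step has an 11.3 kcal/mol barrier in electronic energy above the separated molecules at ωB97M-V/def2-TZVP//B3LYP-D3(BJ)/def2-SVP in the gas phase. What does it cost to bend each partner into shape? Here the electronic distortion energy of partner A at B3LYP-D3(BJ)/def2-SVP in the gas phase, 21.2 kcal/mol, is larger than that of partner B, 3.3 kcal/mol. Once bent, the two meet with an electronic interaction energy of -16.3 kcal/mol between the two distorted partners at the transition state at B3LYP-D3(BJ)/def2-SVP in the gas phase. Where does the step end? The calculation ends it with a -62.0 kcal/mol reaction energy in electronic energy between the separate, relaxed molecules of the two sides at ωB97M-V/def2-TZVP//B3LYP-D3(BJ)/def2-SVP in the gas phase.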